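Notes to self: read the drawing before anything else. In `C[C:3]1=[N+:6]([O-:2])CCC1`, C3 carries a methyl group and a ring methylene, and it is double-bonded to N6. N6 is bonded to a second ring methylene and to O2, and it has a formal positive charge; O2 carries the formal negative charge. Three methylenes, C3 and N6 make up a five-membered ring. In `FC(F)(F)[C:9]#[N:1]`, C9 carries a trifluoromethyl group and is triple-bonded to N1, which has no other substituent. The whole step as drawn: `C[C:3]1=[N+:6]([O-:2])CCC1.FC(F)(F)[C:9]#[N:1]>>C[C@@:3]12CCC[N:6]1[O:2][C:9](C(F)(F)F)=[N:1]2`. The step drawn here, read from left to right, is a 1,3-dipolar cycloaddition of a nitrone to a nitrile.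

The product side is one molecule, `C[C@@:3]12CCC[N:6]1[O:2][C:9](C(F)(F)F)=[N:1]2`. Two bonds form: C3-N1 and O2-C9. No bond breaks as drawn. C3-N6 drops to a single bond, and N1-C9, triple on the left, is a double bond on the right. The new five-membered ring runs C3, N1, C9, O2, N6, and it shares C3-N6 with the old ring. C3 now has four single bonds, to the methyl group, the ring methylene, N6 and N1, and it is drawn as a stereocentre with a defined configuration. C9 carries the trifluoromethyl group, O2 and N1. The formal charges on N6 and O2 are gone.

One set of geometries, optimised at B3LYP-D3(BJ)/def2-SVP, serves both levels; each reaction energy is taken between the separate, relaxed molecules of the two sides; the comparison is of electronic energies in the gas phase. For this step the calculation gives a reaction energy of -32.1 kcal/mol at M06-2X/def2-TZVP and of -34.0 kcal/mol at ωB97M-V/def2-TZVP: a shift of -1.9 kcal/mol. In this class, with 67 steps counted, shifts run from -2.5 kcal/mol to -1.3 kcal/mol in eight cases of ten, with a median of -1.9 kcal/mol; among those counted, this step lies inside that span. As to a further step of the class, take 1.9 kcal/mol off the value at M06-2X/def2-TZVP, and the result estimates its reaction energy at ωB97M-V/def2-TZVP, with a margin of 0.6 kcal/mol, as far as that span reaches from the median; the margin tells how well the one level can stand in for the other in this class, not how accurate either is. On this step -32.1 kcal/mol less 1.9 kcal/mol gives -34.0 kcal/mol, which is the value computed at ωB97M-V/def2-TZVP to the tenth.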